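`FC(F)(F)c1ccc[c:7]([C:3](=[O:4])[N-:5][Br:1])c1`

A: Start with the drawn groups. C3 carries the carbonyl oxygen O4, the nitrogen N5 and the ring carbon C7. N5 bears the negative charge and the bromine Br1. The trifluoromethyl group stands meta to C7 on the ring.

B: Write the step out.

A: `FC(F)(F)c1ccc[c:7]([C:3](=[O:4])[N-:5][Br:1])c1>>FC(F)(F)c1ccc[c:7]([N:5]=[C:3]=[O:4])c1.[Br-:1]`

B: What has to change between the two sides?

A: C7-N5 forms, C7-C3 breaks and N5-Br1 breaks. C3-N5 rises to a double bond. The ring ends up on nitrogen, and bromine leaves as an ion.

A: As drawn, from left to right, this step is a Hofmann rearrangement of an N-haloamide anion to an isocyanate and a halide ion.

B: Before any figure, what would one expect for the climb from these structures?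

A: The forecaster reasoned that the aryl ring should migrate readily through a bridged geometry. It reasoned that the meta trifluoromethyl group should make the barrier slightly higher than for an unsubstituted ring. The forecaster thought the anionic nitrogen should help push bromide out. The forecaster argued that the surrounding solvent should stabilise the departing bromide. It guessed a figure for the barrier from these arguments.

B: And for the energy between the two ends?

A: The forecaster expected the stable cumulated isocyanate and the well-solvated bromide to make the step exothermic. It reasoned that the strong new carbon-nitrogen bond should compensate for the lost carbon-carbon bond. It reasoned that breaking a weak nitrogen-bromine bond should help too. The forecaster mistook the reactant for a localized anion, though its charge is shared between N5 and O4, and judged the change to a solvent-stabilised bromide to be favourable. It guessed a figure for this as well.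

B: So how high does the saddle point stand? Name the terms before the figure.

A: The terms come first: what follows is electronic energy at ωB97M-V/def2-TZVP on geometries from B3LYP-D3(BJ)/ma-def2-SVP (with p functions on hydrogen) in a conductor-like polarizable continuum model of water wherever nothing else is named, with each barrier counted from the minimum at the reactant end of the path; the geometries were optimised in that medium too. On those terms the step needs a 20.9 kcal/mol barrier in electronic energy above the minimum at the reactant end of the path at ωB97M-V/def2-TZVP//B3LYP-D3(BJ)/ma-def2-SVP (with p functions on hydrogen) in a conductor-like polarizable continuum model of water.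

B: And the forecast on this climb?

A: The blind forecast of 22.0 kcal/mol for the barrier in electronic energy above the minimum at the reactant end of the path at ωB97M-V/def2-TZVP//B3LYP-D3(BJ)/ma-def2-SVP (with p functions on hydrogen) in a conductor-like polarizable continuum model of water lies 1.1 kcal/mol over the calculated value and counts as a hit.

B: Bare electronic energy is only the start. What comes next?

A: Zero-point energy is the vibrational energy that a molecule keeps even in its lowest vibrational state. Counting it, the step shows a 19.2 kcal/mol barrier in electronic energy with zero-point energy above the minimum at the reactant end of the path at ωB97M-V/def2-TZVP//B3LYP-D3(BJ)/ma-def2-SVP (with p functions on hydrogen) in a conductor-like polarizable continuum model of water.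

B: Enthalpy?

A: That step on the ladder brings a 19.4 kcal/mol barrier in enthalpy above the minimum at the reactant end of the path at ωB97M-V/def2-TZVP//B3LYP-D3(BJ)/ma-def2-SVP (with p functions on hydrogen) in a conductor-like polarizable continuum model of water.

B: And the next rung?

A: The saddle point then stands behind an 18.7 kcal/mol barrier in free energy (harmonic, 1 atm) above the minimum at the reactant end of the path at ωB97M-V/def2-TZVP//B3LYP-D3(BJ)/ma-def2-SVP (with p functions on hydrogen) in a conductor-like polarizable continuum model of water.

B: What does the geometry's own level say about that move?

A: Going from electronic energy to free energy (harmonic, 1 atm) at B3LYP-D3(BJ)/ma-def2-SVP (with p functions on hydrogen) in a conductor-like polarizable continuum model of water lowers the barrier, counted from the minimum at the reactant end of the path, by 2.2 kcal/mol.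

B: And the low modes?

A: Grimme's treatment yields an 18.8 kcal/mol barrier in free energy (low modes after Grimme, 1 atm) above the minimum at the reactant end of the path at ωB97M-V/def2-TZVP//B3LYP-D3(BJ)/ma-def2-SVP (with p functions on hydrogen) in a conductor-like polarizable continuum model of water.

B: Then the standard state.

A: The harmonic route yields an 18.7 kcal/mol barrier in free energy (harmonic, 1 M) above the minimum at the reactant end of the path at ωB97M-V/def2-TZVP//B3LYP-D3(BJ)/ma-def2-SVP (with p functions on hydrogen) in a conductor-like polarizable continuum model of water. The route through the low modes yields an 18.8 kcal/mol barrier in free energy (low modes after Grimme, 1 M) above the minimum at the reactant end of the path at ωB97M-V/def2-TZVP//B3LYP-D3(BJ)/ma-def2-SVP (with p functions on hydrogen) in a conductor-like polarizable continuum model of water.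

B: Keep the geometries and change the level. What then?

A: On the geometries optimised at B3LYP-D3(BJ)/ma-def2-SVP (with p functions on hydrogen), the saddle point's and those of the minima on both sides, the barrier in electronic energy above the minimum at the reactant end of the path in a conductor-like polarizable continuum model of water comes to 16.9 kcal/mol at B3LYP-D3(BJ)/ma-def2-SVP (with p functions on hydrogen), 15.9 kcal/mol at B3LYP-D3(BJ)/def2-TZVP, 19.8 kcal/mol at ωB97X-D/def2-TZVP and 20.9 kcal/mol at ωB97M-V/def2-TZVP.

B: Where does the step lead?

A: The path ends with a reaction energy in electronic energy between the minima at the two ends of the path at B3LYP-D3(BJ)/ma-def2-SVP (with p functions on hydrogen) in a conductor-like polarizable continuum model of water that comes to -42.9 kcal/mol. The step also brings a reaction energy in electronic energy between the minima at the two ends of the path at ωB97M-V/def2-TZVP//B3LYP-D3(BJ)/ma-def2-SVP (with p functions on hydrogen) in a conductor-like polarizable continuum model of water that comes to -39.6 kcal/mol. The blind forecast of -30.0 kcal/mol for the reaction energy in electronic energy between the minima at the two ends of the path at ωB97M-V/def2-TZVP//B3LYP-D3(BJ)/ma-def2-SVP (with p functions on hydrogen) in a conductor-like polarizable continuum model of water lies 9.6 kcal/mol over the calculated value.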